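What do the drawn structures alone tell us? The first partner, `Br[c:9]1[cH:2][cH:8]o[cH:1]1`, is a five-membered ring with one oxygen, whose two neighbours are C1 and C8. C9, next to C1, carries bromine; C2, next to C8, carries hydrogen. The second partner, `CC(/[CH:3]=[CH:5]/Cl)=[O+]\[B-](F)(F)F`, has a carbon-carbon double bond between C3 and C5. C5 carries chlorine. C3 is attached to a carbonyl carbon that bears a methyl group, and the carbonyl oxygen is bound to a trifluoroborate unit, drawn with a positive charge on oxygen and a negative one on boron.

Which bonds must change to reach `C/C(=[O+]\[B-](F)(F)F)[C@H:3]1[C@H:5](Cl)[C@@H:8]2[CH:2]=[C:9](Br)[C@H:1]1O2`? C8-C5 forms and C1-C3 forms. C2-C9 rises to a double bond, and C5-C3 drops to a single bond. The ring oxygen then bridges C1 and C8 in a bicyclic ether. The reacting atoms make a ring of six at the saddle point, whose shape is exo, with the carbonyl group s-cis to the C5-C3 double bond and with boron anti.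

How high would the climb be? The forecaster reasoned that boron on the carbonyl oxygen pulls electron density out of the conjugated system. It reasoned that C5 thereby becomes the electrophilic end, and that bromine on C9 should hardly alter the furan. The barrier was therefore expected to lie below what the same enone free of boron would need. The forecaster thought that the release of energy would be limited by what the furan ring gives up and by the cost of the new bicyclic skeleton.

A number needs its convention before it means anything: unless something else is named, an energy here is an electronic energy at ωB97M-V/def2-TZVP on geometries from B3LYP-D3(BJ)/def2-SVP in the gas phase, and a barrier is counted from the separated molecules. Under that convention the saddle point has an 11.3 kcal/mol barrier in electronic energy above the separated molecules at ωB97M-V/def2-TZVP//B3LYP-D3(BJ)/def2-SVP in the gas phase. The blind forecast of 10.0 kcal/mol for the barrier in electronic energy above the separated molecules at ωB97M-V/def2-TZVP//B3LYP-D3(BJ)/def2-SVP in the gas phase came out 1.3 kcal/mol too low, which counts as a hit. For the balance between the two sides, the blind forecast of -14.0 kcal/mol for the reaction energy in electronic energy between the separate, relaxed molecules of the two sides at ωB97M-V/def2-TZVP//B3LYP-D3(BJ)/def2-SVP in the gas phase came out 0.7 kcal/mol too high, which counts as a hit.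

From where else can one count? The two partners form a complex, and from that zero the calculation finds a 19.7 kcal/mol barrier in electronic energy above the complex of the two partners at ωB97M-V/def2-TZVP//B3LYP-D3(BJ)/def2-SVP in the gas phase.

What happens when only the level is exchanged? In that comparison, with the saddle point and the minima on both sides kept as optimised at B3LYP-D3(BJ)/def2-SVP, the barrier in electronic energy above the separated molecules in the gas phase comes to 6.0 kcal/mol at B3LYP-D3(BJ)/def2-SVP, 16.3 kcal/mol at B3LYP/6-31G(d), 10.6 kcal/mol at B3LYP-D3(BJ)/def2-TZVP, 3.6 kcal/mol at PBE0-D3(BJ)/def2-SVP and 11.3 kcal/mol at ωB97M-V/def2-TZVP. Against the level of the geometry itself, going from B3LYP-D3(BJ)/def2-SVP to B3LYP/6-31G(d)//B3LYP-D3(BJ)/def2-SVP, in electronic energy in the gas phase, raises the barrier, counted from the separated molecules, by 10.3 kcal/mol. With the other basis, going from B3LYP-D3(BJ)/def2-SVP to B3LYP-D3(BJ)/def2-TZVP//B3LYP-D3(BJ)/def2-SVP, in electronic energy in the gas phase, raises the barrier, counted from the separated molecules, by 4.6 kcal/mol. With the other functional, going from B3LYP-D3(BJ)/def2-SVP to PBE0-D3(BJ)/def2-SVP//B3LYP-D3(BJ)/def2-SVP, in electronic energy in the gas phase, lowers the barrier, counted from the separated molecules, by 2.4 kcal/mol.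

And what does a surrounding medium do to the climb? For the polar medium, going from the gas phase to the SMD (solvation model based on density) continuum model of acetonitrile at B3LYP-D3(BJ)/def2-SVP, in electronic energy, lowers the barrier, counted from the separated molecules, by 3.0 kcal/mol. For toluene, going from the gas phase to the SMD (solvation model based on density) continuum model of toluene at B3LYP-D3(BJ)/def2-SVP, in electronic energy, lowers the barrier, counted from the separated molecules, by 1.1 kcal/mol.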